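`Br[C:4]([CH:5]=[CH2:1])=[CH2:8].C/[N:2]=[CH:9]/c1cccnc1`

Six reacting atoms make up the ring at the saddle point of this step, and a sceptic wants to see which six before anything else is claimed. They are C1, C5, C4, C8, N2 and C9, in this reaction: `Br[C:4]([CH:5]=[CH2:1])=[CH2:8].C/[N:2]=[CH:9]/c1cccnc1>>C[N:2]1[CH2:8][C:4](Br)=[CH:5][CH2:1][C@H:9]1c1cccnc1`.

As drawn, from left to right, this step is a hetero-Diels-Alder reaction of a diene with a heterodienophile.

What can be read off the drawing? In the diene `[CH2:1]=[CH:5][C:4](=[CH2:8])Br`, C1 and C8 are the two ends of the carbon chain, and the bromine stands on C4. In `C/[N:2]=[CH:9]/c1cccnc1`, C9 carries the pyridine ring, N2 carries the methyl group, and the two atoms are doubly bonded. Two bonds form: C1-C9 and C8-N2. C1-C5, C4-C8 and C9-N2 each drop to a single bond, and C5-C4 rises to a double bond. The bromine stays on C4 in the product `CN1CC(Br)=CC[C@H]1c1cccnc1`.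

What has to be known before a barrier can be trusted as a figure? Its origin, to begin with. The saddle point and the minima on both sides were optimised at B3LYP-D3(BJ)/def2-SVP in gas phase, and every other level here is a single point on those structures. Energies are given in electronic energy at B3LYP-D3(BJ)/def2-SVP in the gas phase and a barrier is counted from the separated molecules, unless something else is named. This step's numbers are for its endo transition state.

Two questions stay open. Which way does each change of level shift the barrier, and by how much?

Begin with B3LYP/def2-SVP, which has the basis set of the geometry's own level. In electronic energy in the gas phase, the change from B3LYP-D3(BJ)/def2-SVP to B3LYP/def2-SVP//B3LYP-D3(BJ)/def2-SVP raises the barrier, counted from the separated molecules, by 12.7 kcal/mol.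

What difference does another basis set make? The next level to test is B3LYP-D3(BJ)/6-31G(d). In electronic energy in the gas phase, the change from B3LYP-D3(BJ)/def2-SVP to B3LYP-D3(BJ)/6-31G(d)//B3LYP-D3(BJ)/def2-SVP moves the barrier, counted from the separated molecules, by 0.7 kcal/mol: the two values count as about the same.

Now a second functional enters, in that same basis set, with M06-2X/6-31G(d). In electronic energy in the gas phase, the change from B3LYP-D3(BJ)/def2-SVP to M06-2X/6-31G(d)//B3LYP-D3(BJ)/def2-SVP raises the barrier, counted from the separated molecules, by 3.6 kcal/mol.

Then M06-2X/def2-TZVP keeps that functional and changes the basis set. In electronic energy in the gas phase, the change from B3LYP-D3(BJ)/def2-SVP to M06-2X/def2-TZVP//B3LYP-D3(BJ)/def2-SVP raises the barrier, counted from the separated molecules, by 6.3 kcal/mol.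

A third functional remains. In electronic energy in the gas phase, the change from B3LYP-D3(BJ)/def2-SVP to ωB97X-D/def2-SVP//B3LYP-D3(BJ)/def2-SVP raises the barrier, counted from the separated molecules, by 3.5 kcal/mol.

A shift alone is only a difference, and a sceptic asks for the values themselves, in the same order of levels. The barrier in electronic energy above the separated molecules in the gas phase, always with the saddle point and the minima on both sides as optimised at B3LYP-D3(BJ)/def2-SVP, comes to 18.3 kcal/mol at B3LYP-D3(BJ)/def2-SVP, 31.0 kcal/mol at B3LYP/def2-SVP, 19.0 kcal/mol at B3LYP-D3(BJ)/6-31G(d), 21.9 kcal/mol at M06-2X/6-31G(d), 24.6 kcal/mol at M06-2X/def2-TZVP and 21.8 kcal/mol at ωB97X-D/def2-SVP.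

What about the two ends of the step? The reaction energies stand in that order too. First stands a -31.5 kcal/mol reaction energy between the separate, relaxed molecules of the two sides, in electronic energy at B3LYP-D3(BJ)/def2-SVP in the gas phase. Then comes a -22.2 kcal/mol reaction energy between the separate, relaxed molecules of the two sides, in electronic energy at B3LYP/def2-SVP//B3LYP-D3(BJ)/def2-SVP in the gas phase. Next stands a -30.8 kcal/mol reaction energy between the separate, relaxed molecules of the two sides, in electronic energy at B3LYP-D3(BJ)/6-31G(d)//B3LYP-D3(BJ)/def2-SVP in the gas phase. After that comes a -36.9 kcal/mol reaction energy between the separate, relaxed molecules of the two sides, in electronic energy at M06-2X/6-31G(d)//B3LYP-D3(BJ)/def2-SVP in the gas phase. Beside these stands a -31.5 kcal/mol reaction energy between the separate, relaxed molecules of the two sides, in electronic energy at M06-2X/def2-TZVP//B3LYP-D3(BJ)/def2-SVP in the gas phase. The last value is a -39.5 kcal/mol reaction energy between the separate, relaxed molecules of the two sides, in electronic energy at ωB97X-D/def2-SVP//B3LYP-D3(BJ)/def2-SVP in the gas phase.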